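What is certain at the reactant end, where every bond still stands as drawn? The two molecules are `C=[CH:4][CH:9]=O` and `N[NH2:7]`. In the aldehyde, the vinyl carbon C4 is bonded to the formyl carbon C9. In the hydrazine, N7 carries H7. The products are `C=[CH2:4]` and `N[NH:7][CH:9]=O`, so the formyl group has changed hands. Reading one side against the other gives four changes: N7-C9 forms, H7-C4 forms, N7-H7 breaks, C9-C4 breaks. The reacting atoms H7, C4, C9 and N7 make a ring of four atoms at the transition state.

That much is bookkeeping, and it leaves the real matters open. Where on the path does the transition state lie? How far has each of the four bonds come when the top is reached? How high is the top? Does the system pause anywhere between the two ends?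

Two conventions have to be fixed, or the numbers mean nothing. On the bonds: by bond order is meant the Wiberg bond order in the IAO basis, by charge the IAO charge. On the energies: unless something else is named, an energy here is an electronic energy at B3LYP-D3(BJ)/def2-SVP in the gas phase, and a barrier is counted from the complex of the two partners.

Now the start of the path. What must be known there is where nitrogen stands relative to the formyl carbon, and where H7 stands relative to C4. In the calculation, at 1% of the stretch of the path in which the bonds change the electronic energy at B3LYP-D3(BJ)/def2-SVP in the gas phase is 6.4 kcal/mol above the complex of the two partners, with H7-C4 at 2.81 Å (bond order 0.00), N7-C9 at 2.13 Å (0.24), N7-H7 at 1.02 Å (0.92), C9-C4 at 1.50 Å (1.01).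

The next thing to ask is whether an intermediate lies on the way. The path has a single stage.

Then the location of the top. According to the computed path, the transition state comes at 60% of the stretch of the path in which the bonds change. A position alone says nothing about the bonds, and for those the four distances and bond orders in the ring are what to look at: at 60% of the stretch of the path in which the bonds change the electronic energy at B3LYP-D3(BJ)/def2-SVP in the gas phase is 59.1 kcal/mol above the complex of the two partners, with H7-C4 at 1.44 Å (bond order 0.34), N7-C9 at 1.59 Å (0.76), N7-H7 at 1.25 Å (0.47), C9-C4 at 1.95 Å (0.46). As an overall verdict, judged by how far the bond changes have come, the transition state is central.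

Do the four changes keep pace at that point? Three comparisons are settled. Of the two new bonds, at the transition state, N7-C9 is further along than H7-C4. Around the formyl carbon, N7-C9 and C9-C4 are about equally far along at the transition state. At the vinyl carbon, C9-C4 is further along than H7-C4 at the transition state.

The height of the top is the next matter. The optimised saddle point stands for a barrier in electronic energy above the complex of the two partners at B3LYP-D3(BJ)/def2-SVP in the gas phase that comes to 59.1 kcal/mol. A sceptic asks for a second opinion on the same geometries, and that opinion is a barrier in electronic energy above the complex of the two partners at ωB97M-V/def2-TZVP//B3LYP-D3(BJ)/def2-SVP in the gas phase that comes to 64.1 kcal/mol.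

What remains is the product end. The things to check there are whether the former H7 sits on C4, whether N7 holds C9, and how distant the two fragments of the former aldehyde are. Near the close of the stretch, at 98% of the stretch of the path in which the bonds change the electronic energy at B3LYP-D3(BJ)/def2-SVP in the gas phase is 6.7 kcal/mol above the complex of the two partners, with H7-C4 at 1.08 Å (bond order 0.90), N7-C9 at 1.41 Å (1.10), N7-H7 at 1.89 Å (0.03), C9-C4 at 2.44 Å (0.04).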